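`COc1ccc([C@@:2]2(C)[CH:8]=[CH:1][CH2:5]2)cc1>>COc1ccc(/[C:2](C)=[CH:8]\[CH:1]=[CH2:5])cc1`

`C[C@@:2]1(c2cccc([N+](=O)[O-])c2)[CH:8]=[CH:1][CH2:5]1>>C/[C:2](c1cccc([N+](=O)[O-])c1)=[CH:8]/[CH:1]=[CH2:5]`

Each of the two reactions drawn here, read from left to right, is an electrocyclic ring opening of a cyclobutene.

A single group separates the two structures: the aryl ring on C2, a methoxy-substituted ring in the 4-methoxyphenyl member and a nitro-substituted ring in the 3-nitrophenyl member. Each reactant has a four-membered carbon ring with the sequence C2, C8, C1, C5. C8 and C1 share the ring's double bond, C5 is a methylene carbon, and C2 is a quaternary carbon that carries a methyl group and the aryl ring. In both members C2-C5 breaks and no new bond forms. C2-C8 rises to a double bond, C1-C5 rises to a double bond, and C8-C1 drops to a single bond. The varied group is attached directly to C2, one end of the bond that breaks, through a carbon of its benzene ring. In the 4-methoxyphenyl member the methoxy group stands on the ring carbon opposite that point of attachment; in the 3-nitrophenyl member the nitro group stands two ring bonds from it. Each product is an open-chain diene with a methylene end at C5 and, at the other end, C2 with its methyl group and aryl ring.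

Both kinds of energy are computed on one set of geometries, optimised at B3LYP-D3(BJ)/def2-SVP, with the harmonic frequencies from there; a gap is called only where it is larger than 1.0 kcal/mol; either member's barrier starts from the reactant at its lowest located minimum; every barrier below is computed at B3LYP-D3(BJ)/def2-SVP in the gas phase; 298.15 K and 1 atm, ideal gas, are the conditions of the free energies.

The 4-methoxyphenyl member's barrier stands at 33.5 kcal/mol and the 3-nitrophenyl member's at 32.7 kcal/mol in electronic energy; at 0.8 kcal/mol apart the two are too close to call.

The barriers in free energy are 31.4 kcal/mol for the 4-methoxyphenyl member and 30.2 kcal/mol for the 3-nitrophenyl member; between the two lies a gap of 1.2 kcal/mol, the 3-nitrophenyl member being the lower.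

From electronic energy to free energy the 4-methoxyphenyl member's barrier moves by -2.1 kcal/mol and the 3-nitrophenyl member's by -2.5 kcal/mol; taken as the 3-nitrophenyl member's barrier less the 4-methoxyphenyl member's, the gap is -0.8 kcal/mol in electronic energy and -1.2 kcal/mol in free energy, a move of 0.4 kcal/mol.

Across 177 counted pairs of 120 reactions in this class, the sizes of the moves have these medians: 1.7 kcal/mol for a barrier, 0.4 kcal/mol for a gap; for eight of ten gaps the move is 0.7 kcal/mol or less; of the 110 pairs whose gap is called in electronic energy, the order in free energy is the same in 100, the reverse in none and too close to call in 10; the count takes in this pair too.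

As for a further pair of this class, carry the gap over from electronic energy to free energy unchanged and allow 0.7 kcal/mol, which covers eight cases of ten; a single barrier is another matter: its median move, 1.7 kcal/mol, is at least twice the gap's, 0.4 kcal/mol; the 0.7 kcal/mol comes from the spread of the gaps' moves and says nothing of the error of the harmonic treatment.

The gap of this pair moves by 0.4 kcal/mol, which lies within the 0.7 kcal/mol that covers eight cases of ten; the order of the two is too close to call in electronic energy and called in free energy, with the 3-nitrophenyl member the lower.

How often such an estimate holds was counted on some computed cases of the class; for further cases it may hold less often.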